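As drawn in `C[C@H:7]([O:6]N)[C@@H:3](N)[CH2:2]O>>C[C@@H:7]([CH2:2]O)[C@H:3](N)[O:6]N`, C7 carries a methyl group, a hydrogen and the aminooxy oxygen O6, while its neighbour C3 carries an amino group, a hydrogen and the methylene carbon C2. In this step, as in every member of its class, a carbon-carbon bond forms, a carbon-oxygen bond forms, a carbon-carbon bond breaks and a carbon-oxygen bond breaks; the members are steps that start from one molecule, all from two public data sets and recomputed here. For the class it counts which bonds change and which of them share an atom, nothing else in the molecule; no member has more than 10 non-hydrogen atoms.

The reactant is an open chain of four carbons: the methyl carbon, C7, C3 and C2. Of the four reacting atoms, two are the neighbouring carbons C7 and C3. The other two, C2 and O6, each hang from one of those carbons and carry a single further heavy atom: a hydroxyl oxygen on C2 and an amino nitrogen on O6. At the saddle point the reacting atoms form a ring of four atoms: C7, C2, C3 and O6. C3-C2 breaks and C7-O6 breaks. C7-C2 forms, so C7 now bears the hydroxymethyl group. C3-O6 forms, so C3 now bears the aminooxy group beside its amino group, which puts two nitrogen-bearing groups on one carbon.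

Geometries from B3LYP-D3(BJ)/def2-SVP; on them electronic energies in the gas phase, barriers from the minimum at the reactant end of the path. The barrier of this step: 78.0 kcal/mol at B3LYP-D3(BJ)/def2-SVP; 85.8 kcal/mol at ωB97M-V/def2-TZVP; the move, +7.8 kcal/mol. Its class, 95 steps computed alike, has a median of +4.9 kcal/mol for that change, with eight of ten from +1.5 kcal/mol to +8.1 kcal/mol: this step lies inside that span. What carries over to a next step computed alike is the barrier at B3LYP-D3(BJ)/def2-SVP plus the class's median, with an allowance of 3.4 kcal/mol, as an estimate of the barrier at ωB97M-V/def2-TZVP: the sum lay that near in eight of ten or more of the steps counted. This step itself: 78.0 kcal/mol at B3LYP-D3(BJ)/def2-SVP against 85.8 kcal/mol at ωB97M-V/def2-TZVP, 7.8 kcal/mol apart; with the median added 82.9 kcal/mol, 2.9 kcal/mol apart: within the allowance. This step is one of the 95 steps counted.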